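I keep finding several numbers for one saddle point, so what does "the barrier" of this rearrangement actually mean?

That is a fair question, and the answer begins with the molecule. Take the bonds that have to be made and broken in `COC(=O)c1ccc(/[CH:5]=[CH:3]/[O:8][CH2:1][C:2]#[CH:6])cc1>>COC(=O)c1ccc([C@H:5]([CH:6]=[C:2]=[CH2:1])[CH:3]=[O:8])cc1`: C5-C6 forms and O8-C1 breaks. Read the left side slowly. O8 links C3 to C1. C3 and C5 share a double bond, and C5 carries the benzene ring with its ester group. C1 is joined to C2, and C2 is triply bonded to C6. On the right, C3-O8 rises to a double bond, which gives the aldehyde at C3. C5-C3 drops to a single bond. C1-C2 rises to a double bond, and C2-C6 goes from triple to double, which gives the allene. The reacting atoms form a ring of six atoms at the transition state.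

The step drawn here, read from left to right, is a propargyl Claisen-type [3,3]-sigmatropic rearrangement to an allene.

Now your question opens into three smaller ones. From where is the climb counted? What does another level of theory give on the same geometries? And how far does a surrounding medium move the number?

We need one convention to begin with: energies are given in electronic energy at ωB97M-V/def2-TZVP//B3LYP-D3(BJ)/def2-SVP in the gas phase, unless something else is named, and a barrier is counted from the reactant at its lowest located minimum. On that footing, the rearrangement faces a 31.4 kcal/mol barrier in electronic energy above the reactant at its lowest located minimum at ωB97M-V/def2-TZVP//B3LYP-D3(BJ)/def2-SVP in the gas phase.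

Take the starting point. The reactant is one molecule, so there are no separated partners and no complex to choose between. The reactant end of the path, though, is a minimum of its own, and a barrier can be counted from there. So counted, the molecule faces a 30.6 kcal/mol barrier in electronic energy above the minimum at the reactant end of the path at ωB97M-V/def2-TZVP//B3LYP-D3(BJ)/def2-SVP in the gas phase.

Next, keep the structures and change the level. With the saddle point and the minima on both sides kept as optimised at B3LYP-D3(BJ)/def2-SVP, the barrier in electronic energy above the reactant at its lowest located minimum in the gas phase comes to 27.1 kcal/mol at B3LYP-D3(BJ)/def2-SVP, 27.8 kcal/mol at B3LYP/6-31G(d), 24.4 kcal/mol at B3LYP-D3(BJ)/6-31G(d), 32.1 kcal/mol at ωB97X-D/def2-TZVP and 31.4 kcal/mol at ωB97M-V/def2-TZVP.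

Each of these can also be read as a shift against the level that produced the geometries. For the first comparison, going from B3LYP-D3(BJ)/def2-SVP to B3LYP/6-31G(d)//B3LYP-D3(BJ)/def2-SVP, in electronic energy in the gas phase, moves the barrier, counted from the reactant at its lowest located minimum, by 0.7 kcal/mol, which counts as about the same. For the second, going from B3LYP-D3(BJ)/def2-SVP to B3LYP-D3(BJ)/6-31G(d)//B3LYP-D3(BJ)/def2-SVP, in electronic energy in the gas phase, lowers the barrier, counted from the reactant at its lowest located minimum, by 2.7 kcal/mol. For the third, going from B3LYP-D3(BJ)/def2-SVP to ωB97X-D/def2-TZVP//B3LYP-D3(BJ)/def2-SVP, in electronic energy in the gas phase, raises the barrier, counted from the reactant at its lowest located minimum, by 5.0 kcal/mol.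

The medium comes at the end, with four continuum treatments to set beside the isolated molecule. In the calculation, going from the gas phase to a conductor-like polarizable continuum model of acetonitrile at B3LYP-D3(BJ)/def2-SVP, in electronic energy, raises the barrier, counted from the reactant at its lowest located minimum, by 1.1 kcal/mol. Likewise, going from the gas phase to the SMD (solvation model based on density) continuum model of acetonitrile at B3LYP-D3(BJ)/def2-SVP, in electronic energy, raises the barrier, counted from the reactant at its lowest located minimum, by 1.2 kcal/mol. Turning to the other solvent, going from the gas phase to a conductor-like polarizable continuum model of toluene at B3LYP-D3(BJ)/def2-SVP, in electronic energy, moves the barrier, counted from the reactant at its lowest located minimum, by 0.6 kcal/mol, which counts as about the same. Finally, going from the gas phase to the SMD (solvation model based on density) continuum model of toluene at B3LYP-D3(BJ)/def2-SVP, in electronic energy, moves the barrier, counted from the reactant at its lowest located minimum, by 0.3 kcal/mol, which counts as about the same.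

That leaves the place where the step leads, the allene aldehyde on the right of the drawing.

The path has a reaction energy in electronic energy between the minima at the two ends of the path at B3LYP-D3(BJ)/def2-SVP in the gas phase that comes to -19.6 kcal/mol.

The step has a reaction energy in electronic energy between the minima at the two ends of the path at ωB97M-V/def2-TZVP//B3LYP-D3(BJ)/def2-SVP in the gas phase that comes to -20.2 kcal/mol.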